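Start with the drawing and the groups around the reacting atoms: `C[S@@:5](=[O:2])[CH2:1][CH2:4]C=O>>C[S:5][OH:2].O=C[CH:4]=[CH2:1]`. The step drawn here, read from left to right, is a sulfoxide syn elimination.

The reactant is one open chain of three carbons, with a methyl sulfoxide at one end and an aldehyde at the other. No molecule here has a ring, and none has a formal charge. S5 bears three groups: the methyl group, O2 and the methylene carbon C1. It is drawn as a stereocentre. O2 is bonded to S5 alone, drawn with a double bond, and carries no hydrogen. C1 links S5 to C4. C4 is also a methylene carbon, and it bears the formyl group, which puts it right next to the aldehyde carbon. H4 is one of the two hydrogens on C4, while the other stays where it is. C1 keeps both of its hydrogens.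

Five bonds change in this one step. The H4-C4 bond breaks and the H4-O2 bond forms, which moves H4 from carbon to the oxygen on sulfur. The C1-S5 bond breaks, and this cuts the sulfur unit away from the carbon chain. C4-C1 rises to a double bond, and S5-O2 drops to a single bond. No bond of the methyl group or the formyl group is on that list.

Two molecules come out. In the sulfenic acid `C[S:5][OH:2]`, O2 now bears the former H4, and S5 keeps the methyl group and O2 and is a stereocentre no longer. In acrolein `[CH2:1]=[CH:4]C=O`, the new carbon-carbon double bond joins C1, now a terminal methylene, to C4, which still bears the formyl group.

Electronic energies in the gas phase, barriers from the reactant at its lowest located minimum; both levels on geometries from B3LYP-D3(BJ)/def2-SVP. From M06-2X/def2-TZVP to ωB97M-V/def2-TZVP this step's barrier goes from 20.4 kcal/mol to 22.2 kcal/mol: by +1.8 kcal/mol. Over 60 steps of the class, computed alike, that change has a median of +1.6 kcal/mol; its middle eight tenths run from +1.2 kcal/mol to +1.8 kcal/mol: this step lies at the upper edge of that span. What to allow for on a next step of this class computed alike: 0.4 kcal/mol around the barrier at M06-2X/def2-TZVP with the class's median added, as in eight of ten or more of these steps. For this step the sum is 22.0 kcal/mol and the barrier at ωB97M-V/def2-TZVP 22.2 kcal/mol: 0.2 kcal/mol apart, within the allowance; with nothing added the two barriers lie 1.8 kcal/mol apart; this step is itself among the 60 steps counted.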